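The methoxycarbonyl member: `COC(=O)[CH:4]=[N+:6]=[N-:9].C[C:7]#[CH:3]>>COC(=O)[C@@H:4]1[N:6]=[N:9][CH:3]=[C:7]1C`. The phenyl member: `c1ccc([CH:4]=[N+:6]=[N-:9])cc1.C[C:7]#[CH:3]>>C[C:7]1=[CH:3][N:9]=[N:6][C@@H:4]1c1ccccc1`. Taken from left to right as drawn, each of the two reactions is a 1,3-dipolar cycloaddition of a diazo compound to an alkyne. Both reactions have the same alkyne on the left-hand side: C7 and C3 are joined by a triple bond, C7 carries a methyl group and C3 a hydrogen. The partner on that side in each reaction is a diazo compound, a chain of C4, N6 and N9 with N6 formally positive, N9 formally negative and a hydrogen on C4. On the right-hand side stands one molecule in each reaction, a ring of five atoms running C4, N6, N9, C3, C7 and free of formal charges. Two bonds stand there that the left-hand side lacks: C4-C7 and N9-C3. The bond C4-N6, double on the left-hand side, drops to a single bond, and C7-C3 drops to a double bond. The one group that is changed sits on C4. In the methoxycarbonyl member it is the methoxycarbonyl group, joined to C4 through its carbonyl carbon; in the phenyl member it is the phenyl group, joined to C4 through a ring carbon. On both sides of each reaction this group stands directly on an atom whose bonds change: on the carbon end of the diazo chain at the left, and on the ring carbon bonded to N6 and C7 at the right. Which member has the lower, that is the more negative, reaction energy is said only for differences above 1.0 kcal/mol; both reaction energies are defined alike: the difference between the separate, relaxed molecules of the two sides, with the left-hand side subtracted; the four reaction energies are electronic energies, computed for the gas phase; the four numbers rest on the structures optimised at B3LYP-D3(BJ)/def2-SVP. At B3LYP-D3(BJ)/def2-SVP the reaction energy of the methoxycarbonyl member is -45.2 kcal/mol and that of the phenyl member -48.5 kcal/mol: a difference of 3.3 kcal/mol, and the phenyl member lies lower. At B3LYP-D3(BJ)/def2-TZVP the methoxycarbonyl member shows a reaction energy of -39.9 kcal/mol, the phenyl member one of -44.0 kcal/mol: a difference of 4.1 kcal/mol, and the phenyl member lies lower. The difference, the phenyl member's reaction energy less the methoxycarbonyl member's, is what a formal exchange would cost or give: the phenyl member's reaction forwards together with the methoxycarbonyl member's backwards. Putting B3LYP-D3(BJ)/def2-TZVP in place of B3LYP-D3(BJ)/def2-SVP shifts the methoxycarbonyl member's reaction energy by +5.3 kcal/mol and the phenyl member's by +4.5 kcal/mol; the difference reads -3.3 kcal/mol at B3LYP-D3(BJ)/def2-SVP and -4.1 kcal/mol at B3LYP-D3(BJ)/def2-TZVP and so changes by 0.8 kcal/mol. For this class the count runs over 566 pairs, which draw on 491 reactions: the median sizes are 5.3 kcal/mol for the shift of a reaction energy and 0.6 kcal/mol for the change of a difference; in eight pairs out of ten the change stays at 1.2 kcal/mol or less; a lower member can be named at B3LYP-D3(BJ)/def2-SVP in 448 pairs: at B3LYP-D3(BJ)/def2-TZVP the same member is lower in 390, the other in 3, and the call is too close in 55; this pair was itself counted for the class. For one more pair from the class, the difference at B3LYP-D3(BJ)/def2-SVP is kept as the estimate at B3LYP-D3(BJ)/def2-TZVP, with 1.2 kcal/mol either way covering eight cases out of ten; of the 448 ranked pairs the ranking survives in 390; for a single reaction energy the median shift is 5.3 kcal/mol: at least twice a difference's 0.6 kcal/mol; the counts compare one setting with the other and give no verdict on either level. The rule, applied to this pair, misses by 0.8 kcal/mol, within the 1.2 kcal/mol allowed; the ranking is the same both times: the phenyl member lies lower at B3LYP-D3(BJ)/def2-SVP and at B3LYP-D3(BJ)/def2-TZVP.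

How often such an estimate holds was counted on some computed cases of the class; for further cases it may hold less often.

B3LYP-D3(BJ)/def2-TZVP puts the reaction energies too high: on the same geometries ωB97M-V/def2-TZVP gives -47.5 kcal/mol for the methoxycarbonyl member and -52.3 kcal/mol for the phenyl member.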